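The bonds to settle in `C=[CH:2][CH2:3][NH:7]/[C:9](N)=[CH:4]/N>>C=[CH:2][C@@H:4](N)/[C:9](N)=[NH+:7]\[CH2-:3]` are C4-C2, which forms, and C3-C2, which breaks. The class of this step gathers steps that start from one molecule, drawn from a public data set and recomputed at one level, in each of which, as here, a carbon-carbon bond forms, a carbon-carbon bond breaks, a carbon-nitrogen single bond becomes a double bond and a carbon-carbon double bond becomes a single bond. The sorting looks at the changing bonds and at which of them share an atom, at nothing beyond in the molecule; the members hold up to 9 non-hydrogen atoms.

What is the starting molecule? It is an open chain without formal charges. A vinyl group, with C2 as its inner carbon, stands on the methylene carbon C3. C3 is bonded to N7, a nitrogen bearing one hydrogen, and N7 is bonded to C9. C9 carries an amino group and is doubly bonded to C4, which carries another amino group and one hydrogen.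

Where do the reacting atoms stand relative to one another? C2 and C4 are linked through C3, N7 and C9 in the reactant, and C2 is the atom that changes its partner: C3-C2 breaks and C4-C2 forms. In the same step C9-C4 drops to a single bond.

What is new in the product? C4 now bears a hydrogen, an amino group, the vinyl group and C9, which makes it a stereocentre as drawn. C9 is doubly bonded to N7, which has a formal positive charge. C3 is a methylene end on N7 with a formal negative charge.

The two barriers told here count from the minimum at the reactant end of the path; in this class one molecule passes through the saddle point; all at B3LYP-D3(BJ)/def2-SVP in the gas phase, the geometries and harmonic frequencies too. The zero-point energy is the vibrational energy left at absolute zero; the saddle point's share less the starting point's is added to the electronic barrier. In electronic energy the barrier is 51.6 kcal/mol, with zero-point energy 49.1 kcal/mol: this step's correction comes to -2.5 kcal/mol. 36 steps of the class are counted: their median correction is -2.8 kcal/mol, and four of five run from -3.6 kcal/mol to -1.4 kcal/mol; this step's correction lies inside that range. With 2.8 kcal/mol taken off, the electronic barrier met the barrier with zero-point energy within 1.4 kcal/mol in at least four of five counted steps; the same serves for a further step of the class. Here: 51.6 kcal/mol less 2.8 kcal/mol leaves 48.8 kcal/mol, against 49.1 kcal/mol computed: 0.3 kcal/mol apart, inside the margin.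

How often such an estimate holds was counted on some computed cases of the class; for further cases it may hold less often.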